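The alkene `C/[CH:1]=[CH:4]\C(F)(F)F` carries a methyl group on C1 and a trifluoromethyl group on C4. Its partner in this comparison, `C/[CH:1]=[CH:4]\OC(F)(F)F`, carries the same methyl group on C1 and a trifluoromethoxy group on C4. Both alkenes meet the same nitrone, `CC/[CH:9]=[N+:2](/C)[O-:8]`, with an ethyl group on C9 and a methyl group on N2. C9-C4 and O8-C1 form in the same step. C4-C1 drops to a single bond and C9-N2 drops to a single bond. The one change between the two reactions sits directly on C4, an atom that gains a bond.

One would expect the trifluoromethyl group to pull strongly by induction, with no lone pair to donate. The forecaster reasoned that this group would make C4 the more electrophilic end of the double bond, which is probably mistaken, as a trifluoromethyl group usually makes the far carbon, here C1, the more electrophilic one. The trifluoromethoxy group should differ in kind. Its oxygen lone pair would push electron density onto C1. The forecaster judged the pairing of O8 with that carbon to be electronically mismatched. The forecaster concluded that the trifluoromethyl member would have the lower barrier, by a moderate margin. The level is ωB97M-V/def2-TZVP//B3LYP-D3(BJ)/def2-SVP in the gas phase, the energies are given in electronic energy and a barrier is counted from the separated molecules, unless something else is named. The blind forecast that the trifluoromethyl member would have the lower barrier holds: the barrier in electronic energy above the separated molecules at ωB97M-V/def2-TZVP//B3LYP-D3(BJ)/def2-SVP in the gas phase for the trifluoromethyl member, 10.9 kcal/mol, is lower than that for the trifluoromethoxy member, 15.4 kcal/mol. As for the size of the effect, the blind forecast of 2.0 kcal/mol for the gap by which the trifluoromethyl member would lie below the other, both barriers taken in electronic energy above the separated molecules at ωB97M-V/def2-TZVP//B3LYP-D3(BJ)/def2-SVP in the gas phase, came out 2.5 kcal/mol too small. In the calculation, the barrier in electronic energy above the separated molecules at ωB97M-V/def2-TZVP//B3LYP-D3(BJ)/def2-SVP in the gas phase of the trifluoromethoxy member lies 4.5 kcal/mol above that of the trifluoromethyl member.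

What do the two transition states look like? The bond orders are of Wiberg's kind, in the IAO basis and the charges are IAO charges, at B3LYP-D3(BJ)/def2-SVP. The varied group stands on C4. The next bond to look at is C9-C4. C9-C4 at the transition state of the trifluoromethoxy member, 2.14 Å, is shorter than that bond at the transition state of the trifluoromethyl member, 2.21 Å. At the methyl-bearing end of the alkene, O8-C1 at the transition state of the trifluoromethoxy member, 2.12 Å, is longer than that bond at the transition state of the trifluoromethyl member, 2.05 Å. How far has each bond come? O8-C1 and C9-C4 are about equally far along at the transition state of the trifluoromethyl member, and at the transition state of the trifluoromethoxy member, C9-C4 and O8-C1 are about equally far along. Along the whole path, the transition state is early in both members. The step ends in the rings `CC[C@H]1[C@H](C(F)(F)F)[C@H](C)ON1C` and `CC[C@H]1[C@H](OC(F)(F)F)[C@H](C)ON1C`, and the reaction energy in electronic energy between the separate, relaxed molecules of the two sides at ωB97M-V/def2-TZVP//B3LYP-D3(BJ)/def2-SVP in the gas phase for the trifluoromethoxy member, -32.9 kcal/mol, is higher than that for the trifluoromethyl member, -36.4 kcal/mol.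

Charges on the reacting atoms remain. For the two atoms of the nitrone, the two members are about the same in the charge on C9 and the charge on O8, all at the transition state. Now the alkene carbons. The charge on C4 at the transition state of the trifluoromethyl member, -0.27 e, is more negative than that at the transition state of the trifluoromethoxy member, -0.03 e. The charge on C1 at the transition state of the trifluoromethyl member, -0.03 e, is more positive than that at the transition state of the trifluoromethoxy member, -0.08 e. Does the charge on C1 go along with the barrier here?

In this pair the lower barrier in electronic energy above the separated molecules at ωB97M-V/def2-TZVP//B3LYP-D3(BJ)/def2-SVP in the gas phase goes with the less negative charge on C1 at the transition state.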